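`Fc1cccc([N:9]=[N+:5]=[N-:1])c1.C[C:8](C)=[CH:2]CC#N`

On the drawn structures, the fluorophenyl ring sits on N9, two methyl groups sit on C8, and the group that varies sits on C2. The cyanomethyl member runs as `Fc1cccc([N:9]=[N+:5]=[N-:1])c1.C[C:8](C)=[CH:2]CC#N>>C[C:8]1(C)[N:9](c2cccc(F)c2)[N:5]=[N:1][C@@H:2]1CC#N`. The aryl azide `[N-:1]=[N+:5]=[N:9]c1cccc(F)c1` is the same in both members. The alkene is `C[C:8](C)=[CH:2]CC#N` in the cyanomethyl member and `C[C:8](C)=[CH:2]OC(F)(F)F` in the trifluoromethoxy member. In the first, C2 is bonded to a methylene carbon that bears the cyano group; in the second, C2 is bonded to an oxygen that bears the trifluoromethyl group. The bonds N9-C8 and N1-C2 form, and a ring of five atoms closes. The change sits on an atom that gains a bond.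

What should this change do to the barrier? The forecaster reasoned that the cyanomethyl group would leave the frontier orbitals of the alkene almost untouched. It reasoned that the oxygen of the trifluoromethoxy group would polarize the double bond and stabilize partial cation character on C2. The forecaster thought that the trifluoromethyl group would lower both frontier orbitals of the alkene and improve overlap with the azide. The forecaster expected the trifluoromethoxy member to have the lower barrier and guessed a size for the gap.

Unless something else is named, barriers are counted from the separated molecules and given in electronic energy, in the gas phase, at ωB97M-V/def2-TZVP//B3LYP-D3(BJ)/def2-SVP. On the direction of the change, the blind forecast that the trifluoromethoxy member would have the lower barrier does not hold: the barrier in electronic energy above the separated molecules at ωB97M-V/def2-TZVP//B3LYP-D3(BJ)/def2-SVP in the gas phase for the cyanomethyl member, 18.2 kcal/mol, is lower than that for the trifluoromethoxy member, 22.4 kcal/mol. The blind forecast of 2.0 kcal/mol for the gap by which the trifluoromethoxy member would lie below the other, both barriers taken in electronic energy above the separated molecules at ωB97M-V/def2-TZVP//B3LYP-D3(BJ)/def2-SVP in the gas phase, came out 6.2 kcal/mol too large. Set side by side in the calculation, the barrier in electronic energy above the separated molecules at ωB97M-V/def2-TZVP//B3LYP-D3(BJ)/def2-SVP in the gas phase of the trifluoromethoxy member lies 4.2 kcal/mol above that of the cyanomethyl member.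

What do the two transition states look like? The charges are IAO charges and the bond orders are of Wiberg's kind, in the IAO basis, at B3LYP-D3(BJ)/def2-SVP. Start at the atom that carries the changed group: the charge on C2 at the transition state of the cyanomethyl member, -0.15 e, is more negative than that at the transition state of the trifluoromethoxy member, 0.03 e. For the forming bonds and the other reacting atoms, the two members are about the same in the share of its change in bond order that N9-C8 has made, the share of its change in bond order that N1-C2 has made, the charge on N9, the charge on N1 and the charge on C8, all at the transition state. Along the path, the transition state is early in both members.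

Where does each step end? The cyanomethyl member ends at `CC1(C)[C@@H](CC#N)N=NN1c1cccc(F)c1` and the trifluoromethoxy member at `CC1(C)[C@@H](OC(F)(F)F)N=NN1c1cccc(F)c1`. Comparing the two sides of each step, the reaction energy in electronic energy between the separate, relaxed molecules of the two sides at ωB97M-V/def2-TZVP//B3LYP-D3(BJ)/def2-SVP in the gas phase for the trifluoromethoxy member, -28.4 kcal/mol, is higher than that for the cyanomethyl member, -30.5 kcal/mol.

Turning back to the barriers, the barrier in electronic energy above the separated molecules at B3LYP-D3(BJ)/def2-SVP in the gas phase for the trifluoromethoxy member, 16.0 kcal/mol, is higher than that for the cyanomethyl member, 11.2 kcal/mol.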